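The step as drawn is `COC/[CH:7]=[CH:1]/[CH2:4][N+:8](C)(C)[O-:5]>>COC[C@@H:7]([CH:1]=[CH2:4])[O:5][N:8](C)C`, where the left-hand structure carries a methoxymethyl group on C7, one end of the trans double bond C7-C1, and an amine oxide nitrogen, N8, on the methylene carbon C4, the atom joined to the other end of that double bond.

The step drawn here, read from left to right, is a [2,3]-Meisenheimer rearrangement of an allylic amine oxide.

In the reactant, N8 bears two methyl groups and O5, and it carries a formal positive charge. O5 carries the formal negative charge and has no bond to carbon. C7 bears a hydrogen besides its methoxymethyl group, and C1 bears a hydrogen.

C7-O5 forms, joining the oxygen to the carbon that bears the methoxymethyl group, and C4-N8 breaks. Along the carbon chain, C7-C1 drops to a single bond and C1-C4 rises to a double bond. In the product, C1 and C4 make up a vinyl group on C7, which now bears O5 as well and is a stereocentre, drawn with one defined configuration. O5 links C7 to N8, and both atoms are free of formal charge.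

In this class one molecule passes through the saddle point; level, geometries and harmonic frequencies: B3LYP-D3(BJ)/def2-SVP, gas phase; both barriers count from the reactant at its lowest located minimum. To the electronic barrier is added the change in zero-point energy, the energy that a molecule's vibrations keep even at absolute zero. On this step a correction of -1.7 kcal/mol links the electronic barrier, 9.0 kcal/mol, to the barrier with zero-point energy, 7.3 kcal/mol. 91 of this class's steps give a median correction of -1.5 kcal/mol; their middle four fifths span -1.9 kcal/mol to -0.9 kcal/mol; the step told here lies inside that range. The class's lesson for a further step: electronic barrier less 1.5 kcal/mol for the barrier with zero-point energy; a margin of 0.6 kcal/mol covered at least four in five counted steps. What the median correction gives here, 7.5 kcal/mol, misses the computed 7.3 kcal/mol by 0.2 kcal/mol: inside the margin. With the geometries unchanged, a better level, ωB97M-V/def2-TZVP, gives this step an electronic barrier of 19.6 kcal/mol.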